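Which bonds are made and lost in `CCC(=O)[C:5](=[CH2:1])[C:6](C(=O)OC)=[N+:2]=[N-:3]>>CCC(=O)[C:5]1=[C:6](C(=O)OC)[N:2]=[N:3][CH2:1]1`, and what sits at the reacting atoms? One bond has to be made, C1-N3, and none has to be broken outright; C1-C5 and N2-C6 each drop to a single bond, and C5-C6 rises to a double bond. As drawn, from left to right, this step is a 1,5-electrocyclisation of a vinyldiazo compound to a 3H-pyrazole. The reactant `[CH2:1]=[C:5](C(=O)CC)[C:6](=[N+:2]=[N-:3])C(=O)OC` is a diazo compound: its diazo carbon, C6, carries the chain of N2 and N3, with a formal positive charge on N2 and a formal negative charge on the terminal atom N3. C6 also bears the methyl ester group and is bonded to C5. C5 bears a propanoyl group, which is a ketone carbonyl with an ethyl group on it, and it is doubly bonded to the terminal methylene carbon C1. The product `CCC(=O)[C:5]1=[C:6](C(=O)OC)[N:2]=[N:3][CH2:1]1` has a five-membered ring of three carbons and two nitrogens, and it carries no formal charges. In this ring, C1 is a methylene carbon with N3 as its new partner. The two nitrogens stand doubly bonded to each other, with N2 attached to C6. Both levels are run on one set of geometries, from B3LYP-D3(BJ)/def2-SVP; a reaction energy is the difference between the reactant and the product, each at its lowest located minimum; all energies are electronic energies in the gas phase. At B3LYP-D3(BJ)/def2-SVP this step's reaction energy is 0.8 kcal/mol; at ωB97M-V/def2-TZVP it is -5.9 kcal/mol: the reaction energy shifts by -6.7 kcal/mol; the two levels give the reaction energy opposite signs. For this class (97 counted steps), the same change of level shifts the reaction energy by -6.7 kcal/mol in the median, by -7.8 kcal/mol to -5.7 kcal/mol in eight of ten; among those counted, this step lies inside that span. On a further step of the class, the reaction energy at ωB97M-V/def2-TZVP is estimated as the one at B3LYP-D3(BJ)/def2-SVP less 6.7 kcal/mol, give or take 1.1 kcal/mol, as far as that span reaches from the median; what the margin covers is the shift's spread among the counted steps, not the error of either level. On this step 0.8 kcal/mol less 6.7 kcal/mol gives -5.9 kcal/mol, which is the value computed at ωB97M-V/def2-TZVP to the tenth.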